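At first sight of the two structures, the forecaster thought of the ethoxy group. It reasoned that this group should make the alkyne a good donor. I write the step down before going on: `c1ccc([N+:1](=[CH2:8])[O-:7])cc1.CCO[C:4]#[CH:5]>>CCO[C:4]1=[CH:5][CH2:8][N:1](c2ccccc2)[O:7]1`.

The step drawn here, read from left to right, is a 1,3-dipolar cycloaddition of a nitrone to an alkyne.

Partner A is `[CH2:8]=[N+:1]([O-:7])c1ccccc1`, which bears N1, O7 and C8, and partner B is `[CH:5]#[C:4]OCC`, which bears C4 and C5.

I read the drawing now, one atom at a time. N1 carries the phenyl group, O7 and C8. N1 has a formal plus charge and O7 a formal minus charge. C8 is a methylene end. C4 carries the ethoxy group. C5 is the terminal alkyne carbon, with one hydrogen. Two bonds form: C8-C5 and O7-C4. C8-N1 drops to a single bond. C5-C4 drops to a double bond. The product has a five-membered ring of C4, C5, C8, N1 and O7. C4 ends up with two oxygens on it. The phenyl group stays on N1. That much I can commit to from the drawing alone.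

Now the energy question. The forecaster judged that the phenyl group would lower the acceptor orbital of partner A only modestly. The forecaster assumed that the linear carbons of partner B would have to bend, and that this would cost energy. The forecaster reasoned that the donor power of the ethoxy group would pull the other way. It settled on one figure for the barrier from that balance.

Next, the look of the saddle point. The forecaster expected a strongly exothermic step, since a triple bond would become a double bond and the weak nitrone pi system would be consumed. It concluded that the transition state should lie on the early side. It expected long forming bonds there, and it guessed one length for each of the two. I stop the forecast there and go to the numbers.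

What follows is electronic energy at B3LYP-D3(BJ)/def2-TZVP on geometries from B3LYP-D3(BJ)/def2-SVP in the gas phase, with each barrier counted from the complex of the two partners, wherever nothing else is named.

How high is the climb? The calculation gives a barrier of 12.2 kcal/mol at B3LYP-D3(BJ)/def2-TZVP//B3LYP-D3(BJ)/def2-SVP in the gas phase, in electronic energy, above the complex of the two partners. The blind forecast of 15.0 kcal/mol for the barrier in electronic energy above the complex of the two partners at B3LYP-D3(BJ)/def2-TZVP//B3LYP-D3(BJ)/def2-SVP in the gas phase lies 2.8 kcal/mol over the calculated value.

What does the climb cost each partner? The electronic distortion energy of partner A at B3LYP-D3(BJ)/def2-SVP in the gas phase, 8.0 kcal/mol, and that of partner B, 7.8 kcal/mol, are about the same. Against that stands an electronic interaction energy of -14.0 kcal/mol between the two distorted partners at the transition state at B3LYP-D3(BJ)/def2-SVP in the gas phase.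

Which orbital pair comes closer? The gap from the HOMO of partner A to the LUMO of partner B at B3LYP-D3(BJ)/def2-SVP, 7.5 eV, is larger than the gap from the HOMO of partner B to the LUMO of partner A at B3LYP-D3(BJ)/def2-SVP, 5.0 eV.

How many stages are there? The path has a single stage.

I commit to the far end of the path next. The step comes with a -49.0 kcal/mol reaction energy at B3LYP-D3(BJ)/def2-TZVP//B3LYP-D3(BJ)/def2-SVP in the gas phase, in electronic energy, between the minima at the two ends of the path.

Now the geometry of the saddle point, one bond at a time. The optimised structure has C8-C5 measuring 2.16 Å at the transition state. The forecast of 2.18 Å for C8-C5 is 0.02 Å longer than the calculated value and counts as a hit.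

The oxygen side comes next, with O7-C4 measuring 2.49 Å. The forecast of 2.42 Å for O7-C4 is 0.07 Å shorter than the calculated value and counts as a hit.

For scale, the finished ring has C8-C5 measuring 1.50 Å at the product end of the path and O7-C4 measuring 1.38 Å.

Lengths done, I turn to bonding. By bond order is meant the Wiberg bond order in the IAO basis, at B3LYP-D3(BJ)/def2-SVP. The bond order of C8-C5 at the transition state, 0.33, is larger than that of O7-C4, 0.17. The bonds of the old frame carry a bond order of 1.38 for C8-N1 at the transition state, a bond order of 2.41 for C5-C4 and a bond order of 1.20 for N1-O7.

How far have the new bonds come? C8-C5 has covered 32% of the way to its product bond order, and O7-C4 has covered 17% of the way to its product bond order. The two forming bonds have made 25% of their change in bond order on average.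

Position of the saddle point on the path: the blind forecast that the transition state would be early holds: the transition state is early.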